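`O[c:8]1o[cH:5][cH:6][cH:3]1`

C8 bears a hydroxyl group and the ring oxygen, C5 bears a hydrogen and the same ring oxygen, and C3, next to C8, and C6, next to C5, each bear a hydrogen: `O[c:8]1o[cH:5][cH:6][cH:3]1>>O[C:8]12O[CH:5]1[CH:6]=[CH:3]2`. In this step, as in every member of its class, a carbon-carbon bond forms, an aromatic carbon-carbon bond becomes a double bond, two aromatic carbon-carbon bonds become single bonds and two aromatic carbon-oxygen bonds become single bonds; the members are steps that start from one molecule, all from a public data set and recomputed here. The sorting looks at the changing bonds and at which of them share an atom, at nothing beyond in the molecule; the members hold up to 10 non-hydrogen atoms.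

What is the starting molecule? It is a furan with a hydroxyl group on C8: a five-membered aromatic ring of four carbons and one oxygen, in which the oxygen links C8 to C5 and the four carbons are linked C8 to C3 to C6 to C5.

Which bonds change? C8 and C5 are both bonded to the ring oxygen, and the new bond joins them directly: C8-C5 forms. C8-C3 drops to a single bond. C5-C6 drops to a single bond. C3-C6 rises to a double bond.

What is new in the product, an isomer of the furan? The new bond C8-C5 is shared by two rings: a three-membered ring that holds the oxygen and a four-membered ring of carbons that holds the double bond C3-C6. C8 is now a saturated carbon bearing the hydroxyl group, the ring oxygen, C3 and C5, and C5 is a saturated carbon that keeps its hydrogen.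

Measured from the minimum at the reactant end of the path, the two barriers share one level, B3LYP-D3(BJ)/def2-SVP in the gas phase, which also gave geometries and harmonic frequencies; in this class one molecule passes through the saddle point. A barrier with zero-point energy is the electronic barrier plus the change in the energy that vibrations retain at absolute zero. For this step the calculation gives 95.9 kcal/mol in electronic energy and 93.0 kcal/mol with zero-point energy: its correction is -2.9 kcal/mol. 57 steps of the class are counted: their median correction is -2.8 kcal/mol, and four of five run from -3.2 kcal/mol to -2.1 kcal/mol; this step's correction lies inside that range. Taking 2.8 kcal/mol off the electronic barrier of each of these steps gave the one with zero-point energy to within 0.7 kcal/mol in at least four cases in five: the margin to keep. On this step the rule predicts 93.1 kcal/mol, the calculation finds 93.0 kcal/mol, 0.1 kcal/mol away, inside the margin.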